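The forecaster thought of an internal base on first sight of the structures. The step as drawn is `N#Cc1cc[c:5]([S@+:9]([CH2-:7])[CH2:2][CH3:1])cc1>>N#Cc1cc[c:5]([S:9][CH3:7])cc1.[CH2:2]=[CH2:1]`. As drawn, from left to right, this step is an alpha',beta elimination of a free sulfonium ylide over five centres, the ylide carbon taking the beta hydrogen, giving an alkene and a sulfide.

The drawing can be read directly. In the reactant, S9 bears a formal positive charge and has three carbon neighbours: C5 of the aryl ring that carries the cyano group, the ylide carbon C7 with its formal negative charge, and C2 of an ethyl group whose other carbon, C1, holds H1. On the right of the arrow, S9 has two carbon neighbours and no formal charge. C7 has become a methyl carbon bearing the former H1, and C1 and C2 are the two carbons of the alkene. Two bonds break, H1-C1 and C2-S9, and one forms, H1-C7. The aryl ring and its cyano group take no part in these drawn changes.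

The forecaster reasoned that the ylide carbon C7 would act as the base toward H1. The forecaster judged the driving force to be large. It reasoned that a charge-separated ylide going over to two closed-shell neutral molecules should make the step strongly exothermic. The forecaster argued that such a step should have a transition state shifted toward the reactant side. The proton transfer was expected to be only moderately advanced at that point, and the carbon-sulfur bond was expected to be only partly stretched. For the height of the barrier, the forecaster thought the ylide carbon a strong base. It reasoned that the cyclic geometry and the loss of ylide stabilization would weigh on the barrier. The forecaster assumed that the cyano group would have a minor effect by comparison. It also reasoned that the charge-separated reactant would have no solvent to stabilize it. The forecaster concluded that the transition state would be early. C2-S9 should be stretched beyond its normal single-bond value, and H1-C1 should be elongated as well.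

The calculation can now speak to these points, beginning with the energies. The level is ωB97M-V/def2-TZVP//B3LYP-D3(BJ)/def2-SVP in the gas phase, the energies are given in electronic energy and a barrier is counted from the minimum at the reactant end of the path, unless something else is named. For the step as a whole, the computed path has a reaction energy that comes to -30.9 kcal/mol in electronic energy between the minima at the two ends of the path at ωB97M-V/def2-TZVP//B3LYP-D3(BJ)/def2-SVP in the gas phase. How high is the climb? The calculation arrives at a 20.6 kcal/mol barrier in electronic energy above the minimum at the reactant end of the path at ωB97M-V/def2-TZVP//B3LYP-D3(BJ)/def2-SVP in the gas phase. The blind forecast of 21.0 kcal/mol for the barrier in electronic energy above the minimum at the reactant end of the path at ωB97M-V/def2-TZVP//B3LYP-D3(BJ)/def2-SVP in the gas phase came out 0.4 kcal/mol too high, which counts as a hit.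

Next comes the saddle point itself. The path runs in one stage, and the optimised saddle point has a single imaginary frequency of 434i cm-1. H1-C7 makes up 75% of the stretching of the three forming and breaking bonds in the imaginary mode, H1-C1 makes up 15% of the stretching of the three forming and breaking bonds in the imaginary mode and C2-S9 makes up 10% of the stretching of the three forming and breaking bonds in the imaginary mode.

Now the bond that H1 leaves. The optimised structures have an H1-C1 distance of 1.10 Å at the reactant end of the path and an H1-C1 distance of 1.21 Å at the transition state. The forecast of 1.32 Å for H1-C1 came out 0.11 Å too long.

On the sulfur side, the same structures show a C2-S9 distance of 1.86 Å at the reactant end of the path and a C2-S9 distance of 2.30 Å at the transition state. The forecast of 2.20 Å for C2-S9 came out 0.10 Å too short, which counts as a hit.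

The new bond to the ylide carbon completes the geometry, with an H1-C7 distance of 1.75 Å and an H1-C7 distance of 1.10 Å at the product end of the path. H1-C1 at the transition state, 1.21 Å, is shorter than H1-C7, 1.75 Å.

How far has each bond come? For this question, by bond order is meant the Wiberg bond order in the IAO basis, by charge the IAO charge, at B3LYP-D3(BJ)/def2-SVP. The saddle-point structure carries a bond order of 0.25 for H1-C7 at the transition state, a bond order of 0.70 for H1-C1 and a bond order of 0.44 for C2-S9. The bond order of C2-S9 at the transition state, 0.44, is smaller than that of H1-C1, 0.70. The same structure also has a bond order of 1.24 for C1-C2 at the transition state and a bond order of 1.00 for S9-C5.

The charges on the sulfur and on the ylide carbon can be read at both points of the path. The calculation assigns S9 with a charge of 0.75 e at the reactant end of the path and S9 with a charge of 0.51 e at the transition state. For the carbon it assigns C7 with a charge of -0.81 e at the reactant end of the path and C7 with a charge of -0.65 e at the transition state.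

The bond orders can also be expressed as progress along the path. H1-C7 has covered 26% of the way to its product bond order, and H1-C1 has covered 26% of the way to its product bond order. C2-S9 has covered 48% of the way to its product bond order. The three forming and breaking bonds have made 34% of their change in bond order on average. The blind forecast that the transition state would be early holds: the saddle point is early.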